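The bonds to be made and broken can be read from the reaction as drawn, `C[C:4]#[CH:2].CC(=O)OC[S:9][OH:1]>>CC(=O)OC[S@@:9]([C:4](C)=[CH2:2])=[O:1]`. C2-H1 and C4-S9 form, and O1-H1 breaks. In the reactant, S9 carries O1, which in turn carries H1, and S9 also carries a methylene group joined through oxygen to an acetyl group. The alkyne offers two carbons: C4 bears the methyl group, and C2 is the terminal carbon with its own hydrogen. H1 passes from O1 to C2, and S9 attaches to C4. O1 stays on S9, and the product draws it doubly bound there. C2-C4 is drawn as a triple bond on the left and as a double bond on the right, where C2 is a methylene end.

The step drawn here, read from left to right, is a syn addition of a sulfenic acid to an alkyne over five centres, giving the vinyl sulfoxide.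

The saddle point of this step and the minima on both sides were optimised at B3LYP-D3(BJ)/def2-SVP, and each further level in this discussion is a single point on those structures. Three questions are open. What barrier does each level assign to the step? What reaction energy does each level assign to it? How far does each single point stand from the level of the optimisation? The discussion concerns this one saddle point, and it carries no ruling on which level is right.

The setting, unless another is named: electronic energy, B3LYP-D3(BJ)/def2-SVP, the gas phase, with a barrier measured from the separated molecules. The optimisation that located the saddle point yields a barrier that comes to 13.6 kcal/mol in electronic energy above the separated molecules at B3LYP-D3(BJ)/def2-SVP in the gas phase. The first single point assigns the step a barrier that comes to 12.7 kcal/mol in electronic energy above the separated molecules at B3LYP-D3(BJ)/6-31G(d)//B3LYP-D3(BJ)/def2-SVP in the gas phase. A further single point returns a barrier that comes to 19.2 kcal/mol in electronic energy above the separated molecules at M06-2X/6-31G(d)//B3LYP-D3(BJ)/def2-SVP in the gas phase. The last of them delivers a barrier that comes to 22.6 kcal/mol in electronic energy above the separated molecules at M06-2X/6-311+G(d,p)//B3LYP-D3(BJ)/def2-SVP in the gas phase.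

Now the two ends of the step, taken through the same levels in the same order. The level of the optimisation assigns a reaction energy of -20.4 kcal/mol in electronic energy between the separate, relaxed molecules of the two sides at B3LYP-D3(BJ)/def2-SVP in the gas phase. The first single point supplies a reaction energy of -25.4 kcal/mol in electronic energy between the separate, relaxed molecules of the two sides at B3LYP-D3(BJ)/6-31G(d)//B3LYP-D3(BJ)/def2-SVP in the gas phase. The next one yields a reaction energy of -19.8 kcal/mol in electronic energy between the separate, relaxed molecules of the two sides at M06-2X/6-31G(d)//B3LYP-D3(BJ)/def2-SVP in the gas phase. The last one returns a reaction energy of -13.9 kcal/mol in electronic energy between the separate, relaxed molecules of the two sides at M06-2X/6-311+G(d,p)//B3LYP-D3(BJ)/def2-SVP in the gas phase.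

That leaves the distance of each single point from the level of the optimisation, and the barrier of the step is the quantity to follow here. For the first single point, in electronic energy in the gas phase, the change from B3LYP-D3(BJ)/def2-SVP to B3LYP-D3(BJ)/6-31G(d)//B3LYP-D3(BJ)/def2-SVP moves the barrier, counted from the separated molecules, by 0.9 kcal/mol: the two values count as about the same. The next single point has its own answer: in electronic energy in the gas phase, the change from B3LYP-D3(BJ)/def2-SVP to M06-2X/6-31G(d)//B3LYP-D3(BJ)/def2-SVP raises the barrier, counted from the separated molecules, by 5.6 kcal/mol. For the last one, in electronic energy in the gas phase, the change from B3LYP-D3(BJ)/def2-SVP to M06-2X/6-311+G(d,p)//B3LYP-D3(BJ)/def2-SVP raises the barrier, counted from the separated molecules, by 9.0 kcal/mol. Outside that comparison, ωB97M-V/def2-TZVP, which benchmarks usually find more accurate, gives this step a barrier of 19.7 kcal/mol and a reaction energy of -22.9 kcal/mol on the same geometries.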